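In `Clc1ccc(C[C:7]#[CH:8])cc1.C[S:2][OH:9]>>C[S@:2](/[CH:8]=[CH:7]/Cc1ccc(Cl)cc1)=[O:9]`, the bonds to be made are C7-H9 and C8-S2, and the bond to be broken is O9-H9. The step drawn here, read from left to right, is a syn addition of a sulfenic acid to an alkyne over five centres, giving the vinyl sulfoxide. The first partner, `[CH:8]#[C:7]Cc1ccc(Cl)cc1`, is a terminal alkyne: C8 is its end carbon and carries a hydrogen of its own, while C7 bears a para-chlorobenzyl group. The second partner, `C[S:2][OH:9]`, is methanesulfenic acid, in which S2 bears a methyl group and a single bond to O9, and O9 holds H9. The product side consists of one molecule, `C[S@@:2](=[O:9])/[CH:8]=[CH:7]/Cc1ccc(Cl)cc1`, a vinyl sulfoxide that contains every atom of the two reactants. C7-C8, a triple bond in the alkyne, is a double bond in the product. The sulfur-oxygen bond, drawn single in the acid, is drawn double in the sulfoxide, where O9 is bonded to S2 alone. S2 is a stereocentre in the product, drawn in one configuration. Across the double bond of the product, the drawing places S2 cis to H9 and trans to the para-chlorobenzyl group. In this class two molecules become one; energies, geometries and harmonic frequencies alike come from B3LYP-D3(BJ)/def2-SVP, gas phase; both reaction energies are taken between the separate, relaxed molecules of the two sides, the reactant side's energy being taken off the product side's; each species counts as an ideal gas at 1 atm, 298.15 K. The electronic reaction energy of this step, -26.8 kcal/mol, becomes -11.8 kcal/mol in free energy: the correction amounts to +15.0 kcal/mol. +12.9 kcal/mol is the entropy term by itself: two freely moving molecules have become one, which trades translation and rotation for vibration; the rest of the correction, +2.1 kcal/mol, is zero-point energy and thermal enthalpy. Leaving the class aside and counting all 22,021 computed steps in which two molecules become one, none larger than 28 non-hydrogen atoms, the corrections centre on a median of +18.1 kcal/mol, with four in five between +16.1 kcal/mol and +19.7 kcal/mol; where no class is known, add 18.1 kcal/mol to the electronic reaction energy and keep a margin of 2.0 kcal/mol. That margin comes from the classes counted, most of them cycloadditions, and does not hold for every class: many steps that join two molecules add only about 15 kcal/mol. +15.2 kcal/mol is the median correction of 289 counted steps of this one class; four in five of them lie from +14.0 kcal/mol to +16.5 kcal/mol; the step told here stands inside that range. The class's rule gives a further step's reaction energy in free energy as its electronic reaction energy plus 15.2 kcal/mol, give or take 1.3 kcal/mol, that range's farthest reach from its median; neither margin says how accurate a reaction energy is at this level: each measures the spread of the correction. For this step the count of molecules alone leads to -8.7 kcal/mol, the calculation to -11.8 kcal/mol: a gap of 3.1 kcal/mol, outside the count's margin of 2.0 kcal/mol. The class's rule yields -26.8 kcal/mol plus 15.2 kcal/mol, that is -11.6 kcal/mol, and leaves 0.2 kcal/mol to the computed -11.8 kcal/mol: inside the class's margin of 1.3 kcal/mol; of the two the class's rule lands nearer.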